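`C[C:1]#[N+:4][S-:7].COC[C:6](c1ncco1)=[O:3]>>COC[C@:6]1(c2ncco2)[S:7][N:4]=[C:1](C)[O:3]1`

`[CH:1]#[N+:4][S-:7].COC[C:6](c1ncco1)=[O:3]>>COC[C@:6]1(c2ncco2)[S:7][N:4]=[CH:1][O:3]1`

One class holds both reactions shown: taken from left to right as drawn, either one is a 1,3-dipolar cycloaddition of a nitrile sulfide to a carbonyl group.

Same in both: the carbonyl partner on the left-hand side, a ketone whose carbonyl carbon C6 carries a methoxymethyl group and an oxazole ring, with O3 as its oxygen. Beside it stands a nitrile sulfide, the chain C1, N4, S7, with a formal plus charge on N4 and a formal minus charge on S7. The right-hand side of each reaction is one molecule. The new ring in it has five members. Going round: C1, O3, C6, S7, N4, and back to C1. Bonds the right-hand side has and the left-hand side lacks: C1-O3 and S7-C6, the same two in both reactions. O3-C6 drops to a single bond. C1-N4, drawn triple on the left, is drawn double on the right. The formal charges on N4 and S7 are gone. Now the one change between the members: the methyl member has a methyl group on C1, the hydrogen member a hydrogen atom there. C1 is an atom whose bonds change, so the group sits right on a reacting atom: on the left-hand side at the carbon end of the chain, on the right-hand side on the ring carbon between O3 and N4.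

Both reaction energies are defined alike: the difference between the separate, relaxed molecules of the two sides, with the left-hand side subtracted; reactants and products keep the structures optimised at B3LYP-D3(BJ)/def2-SVP, where their harmonic frequencies are computed as well; a difference of 1.0 kcal/mol or less is too close to call; above that, the lower reaction energy is the more negative or less positive one; only the kind of energy changes; level and medium stay B3LYP-D3(BJ)/def2-SVP and the gas phase; free energy is meant at 298.15 K, with each molecule as an ideal gas at 1 atm; two molecules end as one in both reactions: translation and rotation are given up for vibration, a loss of entropy that the free energy counts and the electronic energy does not.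

In electronic energy the reaction energy of the methyl member is -31.8 kcal/mol and that of the hydrogen member -33.0 kcal/mol; the two differ by 1.2 kcal/mol, with the hydrogen member the lower.

The methyl member has a reaction energy of -15.6 kcal/mol in free energy, the hydrogen member one of -17.1 kcal/mol; the two differ by 1.5 kcal/mol, with the hydrogen member the lower.

Subtracting the methyl member's reaction energy from the hydrogen member's gives the energy of a formal exchange: the hydrogen member's reaction forwards, the methyl member's backwards.

The step from electronic energy to free energy changes the reaction energy of the methyl member by +16.2 kcal/mol and that of the hydrogen member by +15.9 kcal/mol; the difference between the two changes by 0.3 kcal/mol, from -1.2 kcal/mol to -1.5 kcal/mol.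

For this class the count runs over 38 pairs, which draw on 36 reactions: a reaction energy shifts by 16.7 kcal/mol in the median, a difference by 0.9 kcal/mol (sizes only); eight in ten differences change by 1.1 kcal/mol at most; for the 31 pairs that can be ranked in electronic energy, the ranking in free energy is the same in 30, reversed in none and too close to call in 1; this pair was itself counted.

On a further pair from this class, estimate the difference in free energy by the one in electronic energy; eight times out of ten the two lie within 1.1 kcal/mol; in 30 of the 31 ranked pairs the lower member stays the same; one reaction energy alone shifts by 16.7 kcal/mol in the median, at least double the 0.9 kcal/mol of a difference; the accuracy of the harmonic treatment is not what these counts test.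

In this pair the difference changes by 0.3 kcal/mol, within the rule's 1.1 kcal/mol; in electronic energy as in free energy, the lower reaction energy belongs to the hydrogen member.

How often such an estimate holds was counted on some computed cases of the class; for further cases it may hold less often.

With the geometries unchanged, a better level, ωB97M-V/def2-TZVP, gives electronic reaction energies of -39.1 kcal/mol for the methyl member and -40.3 kcal/mol for the hydrogen member.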